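The step is drawn as `N[O:6][C@@H:4](N)[CH2:5][CH3:2]>>N[O:6][CH2:5][C@@H:4](N)[CH3:2]`. In the reactant, C4 carries an amino group, an aminooxy group bound through O6, and one hydrogen, and its neighbour C5 is a methylene carbon that carries the methyl carbon C2. This step is classed by the bonds that change in it: a carbon-carbon bond forms, a carbon-oxygen bond forms, a carbon-carbon bond breaks and a carbon-oxygen bond breaks; the other members are steps that start from one molecule, taken from two public data sets and computed anew, that share this pattern. In the steps of one class the same bonds change and the same ones share an atom; the members have at most 10 non-hydrogen atoms. The reactant is an open chain of three carbons, C4, C5 and C2, with a stereocentre at C4. Both nitrogen-bearing groups stand on this one chain end, and the other chain end is the methyl carbon. O6 has two neighbours, C4 and the nitrogen of the aminooxy group; that nitrogen carries two hydrogens, as does the amino nitrogen on C4. All atoms are neutral as drawn, and the molecule has no ring. Four bonds change, all among C2, C4, C5 and O6. C5-C2 breaks and C4-C2 forms, and in the same step C4-O6 breaks and C5-O6 forms. At the saddle point the reacting atoms form a ring of four atoms. The product is a constitutional isomer of the reactant, and its chain runs C5, C4, C2: C5 is a methylene carbon bearing the aminooxy group, and C4 is a stereocentre bearing the amino group, the methyl carbon and one hydrogen. The two barriers told here count from the minimum at the reactant end of the path; in this class one molecule passes through the saddle point; all at B3LYP-D3(BJ)/def2-SVP, geometries and harmonic frequencies too, as an ideal gas at 298.15 K and 1 atm. Three terms lead from the electronic barrier to the free energy of activation: zero-point energy, thermal enthalpy, and minus the temperature times the entropy, each as a change. -4.8 kcal/mol: that is the correction of this step, whose barrier is 90.4 kcal/mol in electronic energy and 85.6 kcal/mol in free energy. The entropy term alone comes to -0.6 kcal/mol: a single molecule keeps its translation and nearly all its rotation on the way to the saddle point. Four in five of 92 counted steps of the class show a correction from -6.5 kcal/mol to -2.4 kcal/mol, median -4.9 kcal/mol; this step's correction lies inside that range. A margin of 2.5 kcal/mol around the electronic barrier less 4.9 kcal/mol took in at least four in five of these steps: keep it for a further step. Applied here the rule yields 85.5 kcal/mol, the calculation 85.6 kcal/mol; that leaves 0.1 kcal/mol, which is inside the margin.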